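We begin with the groups on the reacting atoms, all of them drawn here: `C[C:5](C)=[CH:8][CH:1]=[O:9].CS[C:7](C)=[CH2:4]>>CS[C@:7]1(C)[O:9][CH:1]=[CH:8][C:5](C)(C)[CH2:4]1`. C5 carries two methyl groups and is double-bonded to C8. C8 is joined to C1, the aldehyde carbon, and C1 bears O9. On the other molecule, C7 carries a methyl group and a methylthio group, and C4 is a bare methylene end. Two bonds form, C5-C4 and O9-C7. The drawn product holds a six-membered ring. Reading across the drawing, we see that C8-C1 rises to a double bond, while C5-C8, C1-O9 and C4-C7 each drop to a single bond.

As drawn, from left to right, this step is a hetero-Diels-Alder reaction of a heterodiene with an alkene.

Before any numbers, let us follow what one would expect from these structures alone. The forecaster thought that the aldehyde would be electron poor. The forecaster reasoned that the methylthio group would make C4 nucleophilic and would let C7 carry positive charge. It reasoned that C4 would attack C5, while O9 would catch C7 only later. From this one would expect C5-C4 to run ahead of O9-C7. The forecaster judged that sulfur would not stabilise a free zwitterion enough for it to survive as an intermediate, and it expected one continuous descent through a single transition state. The forecaster judged that the transition state should sit at a moderate degree of progress and be central. The forecaster reasoned that the methyl groups on C5 and the two groups on C7 would raise the barrier, and it guessed a value for that barrier.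

Now we go to the calculation and set down our conventions. Unless something else is named, an energy here is an electronic energy at B3LYP-D3(BJ)/def2-SVP in the gas phase and a barrier is counted from the complex of the two partners. Bond orders are Wiberg bond orders in the IAO basis.

We keep our eyes on C5 and C4, and on O9 and C7: once 26% of the stretch of the path in which the bonds change lies behind, the electronic energy at B3LYP-D3(BJ)/def2-SVP in the gas phase has come to 20.7 kcal/mol above the complex of the two partners; C5-C4 measures 2.05 Å (bond order 0.39), O9-C7 measures 2.69 Å (0.08).

Where does the transition state lie? 34% of the stretch of the path in which the bonds change lies before the transition state. For the degree of progress at that point, the blind forecast that the transition state would be central does not hold: early or late is judged here by the bond orders: on average the two forming bonds have come 36% of their way at the transition state (early under 40%, late over 60%), which makes it early; the place on the way, in per cent of the stretch, is a second measure.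

How high is that point? The calculation gives a barrier of 25.3 kcal/mol above the complex of the two partners, in electronic energy at ωB97M-V/def2-TZVP//B3LYP-D3(BJ)/def2-SVP in the gas phase. Beside it stands a barrier of 22.2 kcal/mol above the complex of the two partners, in electronic energy at B3LYP-D3(BJ)/def2-SVP in the gas phase. The blind forecast of 20.0 kcal/mol for the barrier in electronic energy above the complex of the two partners at B3LYP-D3(BJ)/def2-SVP in the gas phase lies 2.2 kcal/mol under the calculated value.

Do the two new bonds change together or one after the other? The blind forecast that C5-C4 would change before O9-C7 along the path holds: along the path O9-C7 lags behind C5-C4. Bond by bond, C5-C4 reaches half of its change at 31% of the stretch of the path in which the bonds change, and O9-C7 reaches half of its change at 72% of that stretch. The blind forecast that the path would run in one stage holds: the path has a single stage.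

We go back to O9 and C7 once more: once 98% of the stretch of the path in which the bonds change lies behind, the electronic energy at B3LYP-D3(BJ)/def2-SVP in the gas phase has come to 5.4 kcal/mol below the complex of the two partners; C5-C4 measures 1.55 Å (bond order 0.96), O9-C7 measures 1.59 Å (0.82). The point at 98% of that stretch is not the path's end: its energy stands 8.6 kcal/mol above the minimum at the product end of the path. The step has a reaction energy that comes to -14.0 kcal/mol between the minima at the two ends of the path, in electronic energy at B3LYP-D3(BJ)/def2-SVP in the gas phase.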